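Look at what sits at the reacting atoms in `C[C:7](=O)[NH2:9].C/[N:5]=[CH:2]\N>>C[N:5]([C@@H:2](N)[C:7](C)=O)[NH2:9]`: C7 carries a methyl group and a carbonyl oxygen, the nitrogen N9 on it bears two hydrogens, C2 in the partner carries an amino group and one hydrogen, and N5 carries a methyl group. The bonds that change in this step: a carbon-carbon bond forms, a nitrogen-nitrogen bond forms, a carbon-nitrogen bond breaks and a carbon-nitrogen double bond becomes a single bond; the members of its class, steps that start from two molecules, drawn from a public data set and recomputed here, share this pattern. Membership goes by the changing bonds and by which of them share an atom, not by what else the molecules bear; the largest member has 10 non-hydrogen atoms. Now take the molecules one at a time. What is the left-hand one? It is acetamide, `C[C:7]([NH2:9])=O`, with C7 as its carbonyl carbon and N9 as its amide nitrogen. And the right-hand one? That is an amidine, `C/[N:5]=[CH:2]\N`, in which a double bond joins N5 to C2. Which bonds change, then? C7-N9 breaks, C2-C7 forms, N5-N9 forms, and C2-N5 drops to a single bond. Where do these four bonds meet? At the saddle point, where the reacting atoms C2, N5, N9 and C7 form a ring of four atoms. What is new in the product, `C[C:7](=O)[C@H:2](N)[N:5](C)[NH2:9]`? C2 now bears an acetyl group beside its hydrogen, its amino group and N5, and N5 bears the amino group N9 beside its methyl group and C2. Gas phase, electronic energies, barriers from the separated molecules; the geometries come from B3LYP-D3(BJ)/def2-SVP. This step's barrier reads 78.5 kcal/mol at B3LYP-D3(BJ)/def2-SVP and 84.7 kcal/mol at ωB97M-V/def2-TZVP, a move by +6.2 kcal/mol. In its class, 44 steps computed alike, the same change comes to +6.7 kcal/mol in the median and to between +4.8 kcal/mol and +9.7 kcal/mol in eight of ten: this step lies inside that span. What carries over to a next step computed alike is the barrier at B3LYP-D3(BJ)/def2-SVP plus the class's median, with an allowance of 3.0 kcal/mol, as an estimate of the barrier at ωB97M-V/def2-TZVP: eight of ten or more of the counted steps lay inside. Taken as it is, this step's barrier at B3LYP-D3(BJ)/def2-SVP misses the one at ωB97M-V/def2-TZVP by 6.2 kcal/mol; the class's median added gives a sum of 85.2 kcal/mol, 0.5 kcal/mol away: within the allowance. This step is one of the 44 steps counted.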